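Start with the structures as drawn. In `CC(C)O/[CH:7]=[CH:4]\[CH2:9][O:8][C:2]#[N:5]` an isopropoxy group stands on C7, an alkene carbon double-bonded to C4. C4 is joined to the methylene carbon C9, C9 to O8, and O8 to the cyano carbon C2, which is triple-bonded to N5. In `COC(/[CH:7]=[CH:4]\[CH2:9][O:8][C:2]#[N:5])OC` the same chain carries a dimethoxymethyl group on C7 in place of the isopropoxy group. Nothing else differs.

What happens to these atoms? The reaction as drawn is `CC(C)O/[CH:7]=[CH:4]\[CH2:9][O:8][C:2]#[N:5]>>CC(C)O[C@@H:7]([CH:4]=[CH2:9])[N:5]=[C:2]=[O:8]`, and the other member runs through the same labelled atoms. N5-C7 forms and O8-C9 breaks. C4-C7 drops to a single bond and C9-C4 rises to a double bond, while C2-N5 drops from a triple to a double bond and C2-O8 rises to a double bond. The reacting atoms form a ring of six at the transition state. The varied group stands on C7, the atom that gains the new bond to N5.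

What should the change do to the barrier? The forecaster reasoned that positive charge would gather on C9, C4 and C7 as O8-C9 stretched. It expected anything that stabilised cationic character at C7 to lower the barrier. In the isopropoxy member the forecaster expected the oxygen on C7 to donate a lone pair straight into that charge. The forecaster judged that the two oxygens of the dimethoxymethyl group would sit one carbon out and act only inductively. It concluded that the isopropoxy member would have the lower barrier, and it guessed a size for the gap.

Unless something else is named, an energy here is an electronic energy at ωB97M-V/def2-TZVP on geometries from B3LYP-D3(BJ)/def2-SVP in the gas phase and a barrier is counted from the reactant at its lowest located minimum. The blind forecast that the isopropoxy member would have the lower barrier holds: the barrier in electronic energy above the reactant at its lowest located minimum at ωB97M-V/def2-TZVP//B3LYP-D3(BJ)/def2-SVP in the gas phase for the dimethoxymethyl member, 21.0 kcal/mol, is higher than that for the isopropoxy member, 13.1 kcal/mol. Regarding the size of the gap, the blind forecast of 5.0 kcal/mol for the gap by which the isopropoxy member would lie below the other, both barriers taken in electronic energy above the reactant at its lowest located minimum at ωB97M-V/def2-TZVP//B3LYP-D3(BJ)/def2-SVP in the gas phase, came out 2.9 kcal/mol too small. The calculation finds that the barrier in electronic energy above the reactant at its lowest located minimum at ωB97M-V/def2-TZVP//B3LYP-D3(BJ)/def2-SVP in the gas phase of the dimethoxymethyl member lies 7.9 kcal/mol above that of the isopropoxy member.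

What do the two transition states look like? Charges are IAO charges and bond orders are Wiberg bond orders in the IAO basis, at B3LYP-D3(BJ)/def2-SVP. The group stands on C7. The bond to ask about next is the forming one, N5-C7. N5-C7 at the transition state of the dimethoxymethyl member, 2.44 Å, is shorter than that bond at the transition state of the isopropoxy member, 2.71 Å. The other bond to ask about is the breaking one, O8-C9. The two members are about the same in the O8-C9 distance and the charge on C9, all at the transition state.

How far has each bond come? At the transition state of the isopropoxy member, O8-C9 is further along than N5-C7, and at the transition state of the dimethoxymethyl member, O8-C9 is further along than N5-C7. Seen along the path, the transition state is early in both members.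

Where does each step end? The products are `[CH2:9]=[CH:4][C@@H:7]([N:5]=[C:2]=[O:8])OC(C)C` and `[CH2:9]=[CH:4][C@@H:7]([N:5]=[C:2]=[O:8])C(OC)OC`, each with N5 bonded to C7 and a double bond between C4 and C9. Here the reaction energy in electronic energy between the reactant and the product, each at its lowest located minimum at ωB97M-V/def2-TZVP//B3LYP-D3(BJ)/def2-SVP in the gas phase for the dimethoxymethyl member, -27.2 kcal/mol, is lower than that for the isopropoxy member, -23.0 kcal/mol.

What charges sit on the reacting atoms? For the atom that carries the group, the charge on C7 at the transition state of the dimethoxymethyl member, -0.02 e, is more negative than that at the transition state of the isopropoxy member, 0.19 e. Turning to the oxygen of the breaking bond, the charge on O8 at the transition state of the isopropoxy member, -0.41 e, is more negative than that at the transition state of the dimethoxymethyl member, -0.38 e. For the nitrogen of the forming bond, the charge on N5 at the transition state of the dimethoxymethyl member, -0.41 e, is more positive than that at the transition state of the isopropoxy member, -0.46 e.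

Does the charge on N5 at the transition state go along with the barrier in this pair?

In this pair the lower barrier in electronic energy above the reactant at its lowest located minimum at ωB97M-V/def2-TZVP//B3LYP-D3(BJ)/def2-SVP in the gas phase goes with the more negative charge on N5 at the transition state.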